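Start with the groups at the reacting atoms, as drawn in `O=c1o[cH:5][cH:6][cH:8][cH:4]1.C[C:7]([N+](=O)[O-])=[CH2:3]>>C[C@@:7]1([N+](=O)[O-])[C@H:4]2C(=O)O[C@H:5]([CH:6]=[CH:8]2)[CH2:3]1`. The step drawn here, read from left to right, is a Diels-Alder reaction of a 2-pyrone with an alkene.

The pyrone is a six-membered ring of five carbons and one oxygen, with a carbonyl group on the carbon next to that oxygen. Its two reacting ends are C4 and C5, each carrying one hydrogen: C4 sits next to the carbonyl carbon, and C5 sits next to the ring oxygen. C6 and C8 lie between them, with C5 joined to C6 and C4 joined to C8. In the alkene, C7 carries a nitro group and a methyl group, and C3 is a methylene end.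

Two bonds form: C4-C7 and C5-C3. Of the double bonds drawn in the reactants, C4-C8 drops to a single bond, C6-C5 drops to a single bond and C7-C3 drops to a single bond, while C8-C6 rises to a double bond. New in the product is a six-membered carbon ring, bridged across C4 and C5 by the lactone link. C7 now carries C4 and C3 beside its nitro and methyl groups, and C3 is a methylene link between C7 and C5.

Both barriers count from the separated molecules, at B3LYP-D3(BJ)/def2-SVP, with geometries and harmonic frequencies of that level, as ideal gases at 298.15 K and 1 atm each; in this class two molecules meet at the saddle point. Three terms lead from the electronic barrier to the free energy of activation: zero-point energy, thermal enthalpy, and minus the temperature times the entropy, each as a change. In free energy the barrier of this step reads 27.3 kcal/mol, in electronic energy 12.0 kcal/mol: they differ by the correction, +15.3 kcal/mol. Taken alone the entropy term amounts to +14.6 kcal/mol; joining two freely moving molecules into one unit at the saddle point trades translation and rotation for vibration. Counted over 180 of the class's steps, the correction has a median of +15.5 kcal/mol; the middle four fifths reach from +14.8 kcal/mol to +16.3 kcal/mol; the step told here lies inside that range. The rule to carry over: electronic barrier plus 15.5 kcal/mol gives the barrier in free energy, within 0.8 kcal/mol for at least four in five counted steps. Checked on this step itself: 27.5 kcal/mol from the rule, 27.3 kcal/mol from the calculation, a distance of 0.2 kcal/mol, inside the margin.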